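A: On seeing `C[CH:3](C)[CH:4](O)[C:8](N)=O` fall apart into `C[C:3](C)=[CH:4]O` and `N[CH:8]=O`, the forecaster thought of the small ring that the reacting atoms would have to make. H3, C3, C4 and C8 are the four atoms involved.

B: Let me read the drawing myself. H3 sits on C3, which also bears two methyl groups. C3 is bonded to C4, the carbon with the hydroxyl group, and C4 is bonded to C8, the carbon of the amide group. Between reactant and products, C3-H3 breaks, C4-C8 breaks, C8-H3 forms, and C4-C3 rises to a double bond.

A: Yes. The forecaster reasoned that a hydrogen bridging two carbons with a third between them would compress the angles at C3 and C8. It thought that the orbital overlap for such a transfer would be poor. The barrier was expected to be very high on those grounds.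

B: Did the substituents count for anything in that reasoning?

A: The forecaster judged that they would help without deciding the matter. The two methyl groups were expected to stabilise whatever positive or radical character develops on C3 when H3 leaves. The forecaster argued that the amino group would make C8 a mediocre acceptor for a hydride-like hydrogen, and that this would push the barrier up.

B: And the look of the transition state?

A: The forecaster reasoned that an enol and formamide should be two stable closed-shell molecules. It concluded that the transition state would sit near the middle. Both breaking bonds were expected to be stretched substantially but not completely broken.

Bond orders (Wiberg, IAO basis) and IAO charges are ours, at B3LYP-D3(BJ)/def2-SVP on the geometries of the RGD1 data set. The saddle point and the energies are that set's own: electronic energies at B3LYP-D3/TZVP in the gas phase, each side as the set optimised it, each molecule on its own. The set assigned the saddle point to this reaction with a trained classifier, and it reports no path followed from it at a DFT level.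

B: Geometry, then. What does the ring of four atoms look like around the hydrogen?

A: The optimised saddle point has a C3-H3 distance of 1.69 Å at the transition state. On that length: the forecast of 1.45 Å for C3-H3 came out 0.24 Å too short. On the other side of the hydrogen stands a C8-H3 distance of 1.24 Å.

B: Now the carbon-carbon bond that breaks.

A: The same structure shows a C4-C8 distance of 1.71 Å. The forecast of 2.10 Å for C4-C8 came out 0.39 Å too long.

B: Lengths are one measure. How far have the bond orders changed?

A: For the two bonds to hydrogen: C3-H3 has made 77% of its change in bond order, and C8-H3 has made 70% of its change in bond order. For the carbon-carbon bond, C4-C8 has made 26% of its change in bond order.

B: How do the two breaking bonds compare?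

A: The bond order of C3-H3 at the transition state, 0.21, is smaller than that of C4-C8, 0.68. The bond between them in the ring has a bond order of 1.09 for C4-C3 at the transition state.

B: And over all three?

A: The three forming and breaking bonds have made 58% of their change in bond order on average. As to where that places the saddle point, the blind forecast that the transition state would be central holds: this is a central transition state.

B: That leaves the energies. What separates the two sides?

A: The calculation finds a reaction energy of 24.8 kcal/mol. For the back reaction there is a reverse barrier of 72.3 kcal/mol above the separate products.

B: And the forward climb?

A: It comes out as a 97.2 kcal/mol barrier above the reactant. Against that figure, the blind forecast of 75.0 kcal/mol for the barrier came out 22.2 kcal/mol too low.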